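The bonds to make and break, by atom label, come from this drawing: `C[C:9](F)=[C:2]=O.C1C[CH:4]=[CH:1]1>>C[C@@:9]1(F)[C:2](=O)[C@@H:1]2CC[C@H:4]12`. The step drawn here, read from left to right, is a [2+2] cycloaddition of a ketene with an alkene to a cyclobutanone. Two bonds have to be made, C9-C4 and C2-C1, and no bond breaks outright. C9-C2 drops to a single bond, and C1-C4 drops to a single bond. On the left, the ketene carries a methyl group and a fluorine on C9, and C2 bears the oxygen. Its partner is cyclobutene, a ring of four carbons with one double bond. C1 and C4 are the two carbons of that double bond, each with one hydrogen. On the right stands one molecule with two four-membered rings sharing one edge. C1-C4 is that shared edge. C9 is bonded to the methyl group, the fluorine, C2 and C4, and C2 is a carbonyl carbon between C9 and C1. The drawing fixes the configuration at C9, C1 and C4.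

Only the level of the energy changes: the geometries are those of B3LYP-D3(BJ)/def2-SVP; by reaction energy is meant the difference between the separate, relaxed molecules of the two sides; the energies are electronic, in the gas phase. For this step the calculation gives a reaction energy of -44.6 kcal/mol at M06-2X/def2-TZVP and of -47.7 kcal/mol at ωB97M-V/def2-TZVP: a shift of -3.1 kcal/mol. Among the 85 steps counted for this class, the shift has a median of -2.9 kcal/mol, eight of ten from -3.6 kcal/mol to -2.5 kcal/mol; among those counted, this step lies inside that span. With a further step of this class in hand, take 2.9 kcal/mol off the value at M06-2X/def2-TZVP, and the result estimates its reaction energy at ωB97M-V/def2-TZVP, give or take 0.7 kcal/mol, as far as that span reaches from the median; that margin is on the change of level alone. This step by the rule: -44.6 kcal/mol less 2.9 kcal/mol comes to -47.5 kcal/mol; the calculation at ωB97M-V/def2-TZVP has -47.7 kcal/mol; 0.2 kcal/mol apart, inside the margin.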